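`Brc1ccc(S[C:3]([O:2][CH2:4][CH:6]=[CH2:7])=[S:9])cc1>>Brc1ccc(S[C:3](=[O:2])[S:9][CH2:7][CH:6]=[CH2:4])cc1`

`FC(F)(F)c1cccc(S[C:3]([O:2][CH2:4][CH:6]=[CH2:7])=[S:9])c1>>FC(F)(F)c1cccc(S[C:3](=[O:2])[S:9][CH2:7][CH:6]=[CH2:4])c1`

The two reactions drawn here belong to one class: read from left to right, each is a [3,3] rearrangement of an O-allylic thiono compound to the S-allylic thiolo compound, drawn as one step.

The two reactions differ in one group on the aryl ring: the 4-bromophenyl member has a bromine on the ring carbon para to the aryl sulfur, and the 3-(trifluoromethyl)phenyl member has a trifluoromethyl group on the ring carbon meta to that sulfur. The rest of the two molecules is drawn alike. In each starting molecule the central carbon, C3, carries the aryl sulfur, a double bond to the second sulfur, S9, and a single bond to the oxygen O2. O2 carries the allyl chain: the methylene carbon C4, then C6, then the terminal alkene carbon C7. In both reactions S9-C7 forms and O2-C4 breaks. In the same step C3-O2 rises to a double bond and S9-C3 drops to a single bond, while C4-C6 rises to a double bond and C6-C7 drops to a single bond. The reacting atoms S9, C3, O2, C4, C6 and C7 form a ring of six atoms. The changed group stands outside that ring, on neither a reacting atom nor a neighbour of one: the aryl sulfur lies between C3 and the aryl ring, and the group sits on the ring beyond it. Each product has C3 as a carbonyl carbon bearing two sulfurs, the aryl sulfur and S9. S9 carries the allyl chain through C7, and the alkene lies between C6 and C4.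

Which barrier is the lower is said only for gaps over 1.0 kcal/mol; the zero of both barriers is the reactant at its lowest located minimum; one set of geometries, from B3LYP-D3(BJ)/def2-SVP, serves both levels; the numbers compared are electronic energies in the gas phase. The 4-bromophenyl member comes to a barrier of 28.6 kcal/mol at B3LYP/def2-SVP, the 3-(trifluoromethyl)phenyl member to one of 29.0 kcal/mol; the gap, 0.4 kcal/mol, is too close to call. At B3LYP-D3(BJ)/def2-SVP the calculation gives 26.4 kcal/mol for the 4-bromophenyl member and 25.3 kcal/mol for the 3-(trifluoromethyl)phenyl member; between the two lies a gap of 1.1 kcal/mol, the 3-(trifluoromethyl)phenyl member being the lower. Between B3LYP/def2-SVP and B3LYP-D3(BJ)/def2-SVP the two barriers move by -2.2 kcal/mol (the 4-bromophenyl member) and -3.7 kcal/mol (the 3-(trifluoromethyl)phenyl member); the gap, the 3-(trifluoromethyl)phenyl member's barrier less the 4-bromophenyl member's, goes from +0.4 kcal/mol to -1.1 kcal/mol: a move of 1.5 kcal/mol. For the 143 pairs counted in this class, which 121 reactions make up, a single barrier moves by a median of 2.5 kcal/mol, the gap of a pair by a median of 0.8 kcal/mol, signs left aside; eight of ten gaps stay within 1.6 kcal/mol; 77 of the pairs have a gap that is called at B3LYP/def2-SVP: at B3LYP-D3(BJ)/def2-SVP the order is kept in 55 of these, turned round in 3 and too close to call in 19; this pair is among those counted. Where a further pair of the class comes in, carry the gap over from B3LYP/def2-SVP to B3LYP-D3(BJ)/def2-SVP unchanged and allow 1.6 kcal/mol, which covers eight cases of ten; a single barrier is another matter: its median move, 2.5 kcal/mol, is at least twice the gap's, 0.8 kcal/mol; none of these numbers says how accurate either level is. Worked on this pair: a move of 1.5 kcal/mol, within the allowance of 1.6 kcal/mol; the order of the two is too close to call at B3LYP/def2-SVP and called at B3LYP-D3(BJ)/def2-SVP, with the 3-(trifluoromethyl)phenyl member the lower.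

How often such an estimate holds was counted on some computed cases of the class; for further cases it may hold less often.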